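What does it cost to get from the left of this drawing to the right: `CN(C)C(=O)[C:7]([C:6](C)=[CH2:3])=[N+:8]=[N-:5]>>CN(C)C(=O)[C:7]1=[C:6](C)[CH2:3][N:5]=[N:8]1`?

I start with the left side. C7 carries the dimethylamide group. It also carries the diazo unit, N8 and then N5, with N5 at the open end. C7 is joined to C6 as well. C6 carries a methyl group and a double bond to the methylene end, C3. On the right stands a ring of five atoms.

As drawn, from left to right, this step is a 1,5-electrocyclisation of a vinyldiazo compound to a 3H-pyrazole.

Now I list the changes. C3-N5 forms. That is the one new bond in the drawing, and nothing breaks as drawn. C3-C6 drops to a single bond. C6-C7 rises to a double bond, and C7-N8 drops to a single bond. N8-N5 is drawn double on both sides, so I give it no change of my own and leave it to the calculation.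

I go to the saddle point. How far apart are C3 and N5 there? The optimised structure has a C3-N5 distance of 2.18 Å at the transition state, and the ring ends with a C3-N5 distance of 1.46 Å at the product end of the path. That motion belongs to a single imaginary frequency of 510i cm-1.

Next I need a measure of bonding, and the charges are IAO charges and the bond orders are of Wiberg's kind, in the IAO basis, at B3LYP-D3(BJ)/def2-SVP. How far has the new bond come? I find a bond order of 0.44 for C3-N5 at the transition state, and C3-N5 has made 39% of its change in bond order. What about the three neighbouring bonds? The chain shows a bond order of 1.45 for C3-C6, a bond order of 1.32 for C6-C7 and a bond order of 2.10 for N8-N5. So where does this point lie between the two ends? The saddle point is early. Is there any intermediate stop on the way? The path has a single stage.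

Does one reacting end hand electrons to the other? I compare each atom with itself. C3 shows a charge of -0.34 e on C3 at the reactant end of the path and a charge of -0.34 e on C3 at the transition state. N5 shows a charge of -0.11 e on N5 at the reactant end of the path and a charge of -0.09 e on N5 at the transition state.

Now back to my opening question, the price. For the energies, unless the sentence names something else, read every energy as electronic energy at B3LYP-D3(BJ)/def2-TZVP on geometries from B3LYP-D3(BJ)/def2-SVP in the gas phase and every barrier as measured from the minimum at the reactant end of the path. The climb to the saddle point comes out as a 25.3 kcal/mol barrier at B3LYP-D3(BJ)/def2-TZVP//B3LYP-D3(BJ)/def2-SVP in the gas phase, in electronic energy, above the minimum at the reactant end of the path. Where does the step end? The ring sits at a -7.5 kcal/mol reaction energy at B3LYP-D3(BJ)/def2-TZVP//B3LYP-D3(BJ)/def2-SVP in the gas phase, in electronic energy, between the minima at the two ends of the path.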